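Start with the bonds you have to make and break, and read them by their labels off the reaction as drawn: `COC(=O)[N-:6][N+:3](C)=[CH2:1].N#CC[C:9]#[CH:5]>>COC(=O)[N:6]1[N:3](C)[CH2:1][C:9](CC#N)=[CH:5]1`. The step drawn here, read from left to right, is a 1,3-dipolar cycloaddition of an azomethine imine to an alkyne.

What do you have to make? Two new bonds, C1-C9 and N6-C5. And what do you have to break? No bond disappears outright: C1-N3 drops to a single bond, and the triple bond C9-C5 ends up as a double bond.

Now, who are the partners? On the left stands `[CH2:1]=[N+:3](C)[N-:6]C(=O)OC`. Its C1 is a methylene end, double-bonded to N3; N3 carries a methyl group and the formal positive charge. N3 is bonded to N6, which carries the formal negative charge and a methoxycarbonyl group. The other molecule is `[CH:5]#[C:9]CC#N`, a terminal alkyne: C5 bears a hydrogen and C9 bears a cyanomethyl group.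

Which alkyne carbon goes where? C9, the substituted carbon, bonds to C1, and C5, the carbon with the hydrogen, bonds to N6.

What do you find on the right? The product is `COC(=O)[N:6]1[CH:5]=[C:9](CC#N)[CH2:1][N:3]1C`, a neutral ring of five atoms. Read round it and you meet N6, N3, C1, C9 and C5. The formal charges on N3 and N6 are gone.

The geometries come from B3LYP-D3(BJ)/def2-SVP and stay the same at both levels; all energies are electronic energies in the gas phase; by reaction energy is meant the difference between the separate, relaxed molecules of the two sides. For this step the calculation gives a reaction energy of -64.7 kcal/mol at B3LYP/def2-SVP and of -71.4 kcal/mol at B3LYP-D3(BJ)/def2-SVP, a shift of -6.7 kcal/mol. Within the class, over 137 counted steps, the shift has its median at -7.9 kcal/mol; -9.4 kcal/mol to -6.8 kcal/mol holds eight of ten; this step, one of those counted, lies over that span. For a further step of this class, the class's rule gives that step's reaction energy at B3LYP-D3(BJ)/def2-SVP as the one at B3LYP/def2-SVP less 7.9 kcal/mol; 1.5 kcal/mol is the margin, as far as that span reaches from the median; the margin is on the shift between the two levels alone, not on how accurate either level is. Applied to this step, the rule turns -64.7 kcal/mol into -72.6 kcal/mol (less 7.9 kcal/mol); the calculation at B3LYP-D3(BJ)/def2-SVP has -71.4 kcal/mol, 1.2 kcal/mol away, inside the margin; since the margin is the span's longer side, a step beyond the end nearer the median can still lie inside it.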